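In the reactant `C[C:6](/[CH:3]=[C:8](/c1ccc(Br)cc1)[CH:4]=[CH2:7])=[C:5]=O`, C5 carries the oxygen and stands in a double bond to C6, which bears a methyl group. C7 is a methylene end, bonded to C4. A para-bromophenyl group stands on C8, between C3 and C4, and C3 and C4 each carry one hydrogen.

What joins what? The drawn reaction settles that: `C[C:6](/[CH:3]=[C:8](/c1ccc(Br)cc1)[CH:4]=[CH2:7])=[C:5]=O>>C[C:6]1=[CH:3][C:8](c2ccc(Br)cc2)=[CH:4][CH2:7][C:5]1=O`. C5-C7 is the new bond, and it closes a ring. The product `C[C:6]1=[CH:3][C:8](c2ccc(Br)cc2)=[CH:4][CH2:7][C:5]1=O` holds a six-membered carbon ring. Along the chain, C6-C3 rises to a double bond, and C8-C4 rises to a double bond. C5-C6 drops to a single bond, C3-C8 drops to a single bond, and C4-C7 drops to a single bond. As drawn, from left to right, this step is a six-electron ring closure of a dienylketene to a cyclohexa-2,4-dienone.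

How high is the saddle point between these two ends? And does that height carry one value, or does it depend on the kind of energy that is quoted? Start with the bare electronic energy. Throughout, the level is ωB97M-V/def2-TZVP//B3LYP-D3(BJ)/def2-SVP in the gas phase and the energies are given in electronic energy, unless something else is named; a barrier is counted from the minimum at the reactant end of the path. On that footing the step has a barrier in electronic energy above the minimum at the reactant end of the path at ωB97M-V/def2-TZVP//B3LYP-D3(BJ)/def2-SVP in the gas phase that comes to 10.0 kcal/mol.

What does the zero-point energy of the vibrations do to this height? With that term the step carries a barrier in electronic energy with zero-point energy above the minimum at the reactant end of the path at ωB97M-V/def2-TZVP//B3LYP-D3(BJ)/def2-SVP in the gas phase that comes to 9.7 kcal/mol.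

Where does the enthalpy put it? The saddle point stands at a barrier in enthalpy above the minimum at the reactant end of the path at ωB97M-V/def2-TZVP//B3LYP-D3(BJ)/def2-SVP in the gas phase that comes to 9.0 kcal/mol.

And the free energy? The computed step shows a barrier in free energy (harmonic, 1 atm) above the minimum at the reactant end of the path at ωB97M-V/def2-TZVP//B3LYP-D3(BJ)/def2-SVP in the gas phase that comes to 10.7 kcal/mol.

What changes when the low modes are treated in another way? The treatment after Grimme gives a barrier in free energy (low modes after Grimme, 1 atm) above the minimum at the reactant end of the path at ωB97M-V/def2-TZVP//B3LYP-D3(BJ)/def2-SVP in the gas phase that comes to 10.4 kcal/mol.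

Which standard state does a free energy refer to? The standard state of a free energy for a dissolved species is the fixed concentration at which that species is taken to stand, in place of the fixed pressure of a gas. Harmonic vibrations give a barrier in free energy (harmonic, 1 M) above the minimum at the reactant end of the path at ωB97M-V/def2-TZVP//B3LYP-D3(BJ)/def2-SVP in the gas phase that comes to 10.7 kcal/mol. The low modes after Grimme give a barrier in free energy (low modes after Grimme, 1 M) above the minimum at the reactant end of the path at ωB97M-V/def2-TZVP//B3LYP-D3(BJ)/def2-SVP in the gas phase that comes to 10.4 kcal/mol.

Where does the step lead once the saddle point is passed? The path ends in a reaction energy of -33.5 kcal/mol in electronic energy between the minima at the two ends of the path at ωB97M-V/def2-TZVP//B3LYP-D3(BJ)/def2-SVP in the gas phase. The calculation also gives a reaction energy of -33.1 kcal/mol in electronic energy between the minima at the two ends of the path at B3LYP-D3(BJ)/def2-SVP in the gas phase.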